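`[CoH:6]<-1(<-[P:4](C)(C)C)(<-[CH2:5]=[CH:2]1c1ccc(cc1)-c1cc(c(cc1)N)NC(=O)c1ccccc1)(<-[C-]#[O+])<-[C-:3]#[O+]`

The bonds that change in this step all lie at or next to the cobalt centre Co6 of `[CoH:6]<-1(<-[P:4](C)(C)C)(<-[CH2:5]=[CH:2]1c1ccc(cc1)-c1cc(c(cc1)N)NC(=O)c1ccccc1)(<-[C-]#[O+])<-[C-:3]#[O+]>>[Co:6]([C@@H:2](c1ccc(-c2cc(c(N)cc2)NC(=O)c2ccccc2)cc1)[CH3:5])(<-[C-]#[O+])(<-[C-:3]#[O+])<-[P:4](C)(C)C`. C5-H6 forms, and Co6-H6 and Co6-C5 pass into an agostic contact. The change drawn is an insertion of an alkene into a cobalt-hydrogen bond that gives the branched alkyl. In the starting complex Co6 holds trimethylphosphine and two carbon monoxide ligands. Besides these ligands, the metal holds the hydride H6 and, side-on, the alkene C2-C5. C5 is the terminal carbon of that alkene, and C2 carries a benzene ring joined at its para position to a second benzene ring, which bears an amino group and a benzoylamino group on neighbouring ring carbons. In the drawn product, C2 is bonded to Co6 and carries both the aryl group and C5, and C5 has become a methyl carbon with the former H6 among its hydrogens. Both geometries and energies are those of OrbMol v2 (a neural network potential); OrbMol v2 aims to copy ωB97M-V/def2-TZVPD, and a small network taught at this level on similar steps corrected geometries and energies alike.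

The drawing leaves several matters open. Must the alkene turn on the metal before H6 can reach C5? At the start the alkene is already lined up with the bond from Co6 to H6. Does the phosphine move to another site on Co6 along the way? On Co6, P4 starts opposite H6, and at the end it still stands opposite H6. Were other arrangements of the ligands around the metal tried? Forms with the ligands rearranged were not computed. Does the finished alkyl hold to Co6 through C2 alone, as drawn? The drawing omits it, but at the end H6 and C5 are still held by Co6, an agostic contact. Which spin state was assigned to the cobalt complex? All three points were calculated as singlets. Did the amino and benzoylamino groups enter the search? No other reactive group of the molecule was examined.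

The shape at the three points comes next, starting with the bond that H6 leaves. In the first minimum Co6-H6 is 1.47 Å, at the saddle point 1.49 Å, in the second minimum 1.63 Å. H6 then arrives at C5. C5-H6 runs from 1.67 Å at the saddle to 1.22 Å in the second minimum. The terminal carbon stays in contact with the metal throughout. At the saddle point Co6-C5 stands at 2.11 Å; it is 2.18 Å in the first minimum and 2.13 Å in the second minimum. The alkene carbons and the new alkyl carbon follow. C2-C5 is 1.37 Å in the first minimum, 1.40 Å in the transition state and 1.47 Å in the second minimum, and Co6-C2 is 2.10 Å in the transition state and 1.99 Å in the second minimum. The phosphine and the labelled carbonyl ligand complete the picture. Co6-P4 is 2.20 Å in the first minimum, 2.18 Å at the transition state and 2.14 Å in the second minimum, and Co6-C3 is 1.76 Å in the first minimum, 1.78 Å at the saddle point and 1.82 Å in the second minimum.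

The energies end the walk. Energies are gas-phase electronic energy, measured from the first minimum. The path passes over a saddle point 1.4 kcal/mol above the start. The path began from one starting conformer. The second minimum sits 2.7 kcal/mol below the first. The profile then gives 4.1 kcal/mol for the reverse step. One barrier of the step, forward or back, is near the method's error. A last caution concerns the energies themselves. The electronic energies include no zero-point energy, while a hydrogen moves in this step.

The drawing fixed which carbon ends on cobalt, and the calculation did not choose it.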